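As drawn, the groups on the reacting atoms are few. In methylketene, `C[CH:4]=[C:9]=O`, the end carbon C4 bears a methyl group and one hydrogen and is doubly bonded to C9, and C9 carries only a doubly bonded oxygen beside that. The second molecule, `C1CC([CH:5]=[O:6])C1`, is cyclobutanecarbaldehyde. Its formyl carbon C5 bears one hydrogen, is doubly bonded to O6, and is attached to a carbon of the ring. That ring is a saturated carbocycle of four carbons, with no further substituent. The methyl group therefore stands directly on C4 and the cyclobutyl group directly on C5, whereas O6 has C5 as its only neighbour.

The whole change is written in one step: `C[CH:4]=[C:9]=O.C1CC([CH:5]=[O:6])C1>>C[C@@H:4]1[C:9](=O)[O:6][C@@H:5]1C1CCC1`. C4-C5 forms, joining the end carbon of methylketene to the formyl carbon, and C9-O6 forms, joining the central carbon of methylketene to the formyl oxygen. In the same step, C4-C9 drops to a single bond and C5-O6 drops to a single bond.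

The product, `C[C@@H:4]1[C:9](=O)[O:6][C@@H:5]1C1CCC1`, is a beta-lactone. Its central ring has four members, three carbons and one oxygen. Going round that ring, the atoms run C4, C9, O6, C5 and back to C4. C9 is the carbonyl carbon of the lactone, and the oxygen it brought from methylketene stays outside the ring as its carbonyl oxygen. O6 is the ring oxygen, between C9 and C5. The methyl group ends up on C4, beside one hydrogen, and the cyclobutyl group ends up on C5, also beside one hydrogen, so the two groups stand on neighbouring ring carbons. As drawn, C4 and C5 are stereocentres, each with a defined configuration.

This reaction's class has a card, which rests on 36 reactions of our own computing; each is, as drawn, a [2+2] cycloaddition of a ketene with a carbonyl compound to a beta-lactone, and has a path that joins its two ends; all of them pair a monosubstituted ketene with an aliphatic aldehyde, and vary in the group on the ketene's end carbon and in the group that bears the formyl group. At ωB97M-V/def2-TZVP//B3LYP-D3(BJ)/def2-SVP in the gas phase, all energies are electronic; a barrier counts from the separated molecules. Eight of ten barriers of the card lie between 11.7 kcal/mol and 22.3 kcal/mol; the median is 17.1 kcal/mol. How far such an estimate carries, the members show: left out in turn and given the median of the others, they are missed by 3.3 kcal/mol on the mean; for 44% of them the estimate lies within two kcal/mol. Made without this reaction, the estimate is 17.0 kcal/mol. The barrier from the calculation itself is 22.6 kcal/mol. Against the card's middle eight tenths this barrier lies over the span's upper end. The estimate is 5.6 kcal/mol too low; this miss is larger than the card's mean error, 3.3 kcal/mol. At the saddle point, for C4-C5 eight of ten of the card's reactions have 2.17 Å to 2.48 Å, the card estimates 2.29 Å, and the calculation gives 2.36 Å; for C9-O6 eight of ten of the card's reactions have 1.66 Å to 1.99 Å, the card estimates 1.88 Å, and the calculation gives 1.75 Å. The saddle point is early, judged by how far the bond changes have come.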